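`[CH3:6][OH:8].C1CC1[CH:5]=[O:1]`

Start with the aldehyde carbon C5 as drawn: it carries the oxygen O1, one hydrogen, and a cyclopropyl or an isopropyl group. The cyclopropyl aldehyde is `O=CC1CC1` and the isopropyl aldehyde is `CC(C)C=O`. Each of them meets the same reducing partner, `[CH3:6][OH:8]`, where C6 carries H6 and O8 carries H8. With labels, the cyclopropyl member is `[CH3:6][OH:8].C1CC1[CH:5]=[O:1]>>[CH2:6]=[O:8].C1CC1[CH2:5][OH:1]`. H6 moves from C6 to C5 and H8 moves from O8 to O1, leaving `[CH2:6]=[O:8]` and the alcohol `[OH:1][CH2:5]C1CC1`; the isopropyl member ends at `CC(C)[CH2:5][OH:1]`. C5-O1 drops to a single bond and C6-O8 rises to a double bond. The group that varies sits directly on C5, an atom that takes on a new bond to the former H6. Nothing else differs between the two.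

The forecaster judged that the question would come down to electronics at the carbonyl. The forecaster reasoned that the bent ring bonds of cyclopropyl would delocalize into the carbonyl and steady the aldehyde. It reasoned that C5 would then be less electrophilic. It thought that isopropyl would donate only weakly. The forecaster expected C5 to move toward tetrahedral on the way to the transition state and to lose that conjugation. It reasoned that the cyclopropyl aldehyde would pay this back as added barrier. The forecaster expected the isopropyl member to have the lower barrier. It also guessed a size for the gap between the two.

Now the barriers. The level is ωB97M-V/def2-TZVP//B3LYP-D3(BJ)/def2-SVP in the gas phase and the energies are given in electronic energy, unless something else is named; a barrier is counted from the separated molecules. The blind forecast that the isopropyl member would have the lower barrier holds: the barrier in electronic energy above the separated molecules at ωB97M-V/def2-TZVP//B3LYP-D3(BJ)/def2-SVP in the gas phase for the isopropyl member, 30.5 kcal/mol, is lower than that for the cyclopropyl member, 33.4 kcal/mol. As for the margin, the blind forecast of 2.0 kcal/mol for the gap by which the isopropyl member would lie below the other, both barriers taken in electronic energy above the separated molecules at ωB97M-V/def2-TZVP//B3LYP-D3(BJ)/def2-SVP in the gas phase, came out 0.9 kcal/mol too small, which counts as a hit. Going from one member to the other, the barrier in electronic energy above the separated molecules at ωB97M-V/def2-TZVP//B3LYP-D3(BJ)/def2-SVP in the gas phase of the cyclopropyl member lies 2.9 kcal/mol above that of the isopropyl member.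

Next come the transition states. As drawn, H6-C5 and H8-O1 form, while H6-C6 and O8-H8 break. By bond order is meant the Wiberg bond order in the IAO basis, at B3LYP-D3(BJ)/def2-SVP. The changed carbon holds H6-C5, the bond to look at in the cyclopropyl member, along with H6-C6 at the other end of the same hydrogen. H6-C6 and H6-C5 are about equally far along at the transition state of the cyclopropyl member. The second hydrogen, H8, travels between O8 and O1, and at the transition state of the cyclopropyl member, H8-O1 and O8-H8 are about equally far along. In the other member, H6-C5, H8-O1, H6-C6 and O8-H8 are about equally far along at the transition state of the isopropyl member. Setting the two side by side, the two members are about the same in the H6-C5 distance, the H8-O1 distance, the H6-C6 distance, the O8-H8 distance, the share of its change in bond order that H6-C5 has made, the share of its change in bond order that H8-O1 has made, the share of its change in bond order that H6-C6 has made and the share of its change in bond order that O8-H8 has made, all at the transition state. On position along the path, the transition state is central in both members.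

Now the far end of the step, the products. The reaction energy in electronic energy between the separate, relaxed molecules of the two sides at ωB97M-V/def2-TZVP//B3LYP-D3(BJ)/def2-SVP in the gas phase for the isopropyl member, 5.5 kcal/mol, is lower than that for the cyclopropyl member, 7.5 kcal/mol.

The pair can also be read at the level used for the geometries: the barrier in electronic energy above the separated molecules at B3LYP-D3(BJ)/def2-SVP in the gas phase for the cyclopropyl member, 25.2 kcal/mol, is higher than that for the isopropyl member, 22.3 kcal/mol.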